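The question asks which bonds are new and which are gone between the two sides of this step: `COc1ccc([C:9]2=[CH:3][C:8](=O)[C@H:2]2C#N)cc1>>COc1ccc(/[C:9]([CH:3]=[C:8]=O)=[CH:2]/C#N)cc1`. As drawn on the left, C2 carries the cyano group and one hydrogen, C9 carries a para-methoxyphenyl group, C8 is the carbonyl carbon, and C3 carries one hydrogen. The step drawn here, read from left to right, is an electrocyclic ring opening of a cyclobutenone to a vinylketene.

The left-hand molecule is a neutral cyclobutenone: a four-membered ring of carbon atoms that holds a ketone and one carbon-carbon double bond. The right-hand molecule is an open-chain vinylketene, in which a ketene unit is joined through a single bond to an alkene that bears the aryl group and the cyano group. One bond breaks: C8-C2, the ring bond between the carbonyl carbon and the carbon that bears the cyano group. No new pair of atoms is joined. C8-C3 rises to a double bond, and this gives the cumulated carbon-carbon-oxygen chain of the ketene. C9-C2 rises to a double bond. C3-C9 drops to a single bond. C2 is a stereocentre on the left and no stereocentre on the right. On the right, the C9-C2 double bond is drawn with a defined geometry, with the para-methoxyphenyl group and the cyano group trans across it.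

A reaction energy here is the product side's energy less the reactant side's, taken between the minima at the two ends of the path; a single level serves throughout, B3LYP-D3(BJ)/def2-SVP in the gas phase, for geometries and harmonic frequencies too; throughout this class one molecule becomes another. For this step the calculation gives a reaction energy of -3.7 kcal/mol in electronic energy and of -4.7 kcal/mol with zero-point energy: its correction is -1.0 kcal/mol. The correction is a change in zero-point energy, the energy that every vibration keeps even at absolute zero: as many molecules leave as entered, and what changes is how stiff the vibrations are. Whatever the class, over 550 computed steps in which one molecule becomes another, the largest with 23 non-hydrogen atoms, the corrections centre on a median of +0.3 kcal/mol, with four in five between -1.0 kcal/mol and +2.1 kcal/mol; where no class is known, nothing is added to the electronic reaction energy; keep a margin of 1.8 kcal/mol. In this one class 127 steps are counted: median correction -0.9 kcal/mol, four fifths of them between -1.3 kcal/mol and -0.5 kcal/mol; this step's own correction lies inside that range. To estimate the reaction energy with zero-point energy of a further step of this class, take 0.9 kcal/mol off its electronic reaction energy and allow 0.4 kcal/mol, that range's farthest reach from its median; what the margin covers is the correction's spread, not the error of a reaction energy. Here the rule by the count of molecules leaves -3.7 kcal/mol as it stands, and the calculation gives -4.7 kcal/mol: a gap of 1.0 kcal/mol, inside that rule's margin of 1.8 kcal/mol. The class's rule, worked likewise: -3.7 kcal/mol less 0.9 kcal/mol gives -4.6 kcal/mol, 0.1 kcal/mol from the computed -4.7 kcal/mol, inside the class's margin of 0.4 kcal/mol; on this step the class's rule is the closer of the two.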